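The step under discussion is drawn as `c1(/[CH:3]=[CH:5]/C(c2cccnc2)=O)c(c(c(cc1)OC)O)CN1CCCCC1.C1[CH:6]=[CH:8][CH:9]=[CH:4]1>>C(c1c(ccc(c1O)OC)[C@H:3]1[C@@H:6]2[CH:8]=[CH:9][C@H:4]([C@@H:5]1C(c1cnccc1)=O)C2)N1CCCCC1`. In the substrate, C3 and C5 are joined by the alkene double bond. C3 carries the aryl ring, which bears a methoxy group, a hydroxy group and an aminomethyl group, and C5 carries the carbonyl group, whose other substituent is a pyridine ring. In the cyclopentadiene, C6-C8 and C9-C4 are the two double bonds, and a methylene group links C4 and C6. Two bonds form, C3-C6 and C5-C4. C3-C5, C6-C8 and C9-C4 each drop to a single bond, and C8-C9 becomes double. Read left to right, the step is a Diels-Alder reaction.

The forecaster was given the drawings, the bonds that change, the method and what was asked, but no number. The forecaster reasoned that the carbonyl group and the pyridine ring made C3 the electrophilic end of the alkene. It expected bonding at C3-C6 to be earlier and stronger, and it expected C5-C4 to be the longer bond. The forecaster thought that donation from the methoxy and hydroxy ring would temper this effect. The forecaster assumed that the ortho aminomethyl group would also hinder C3. The forecaster concluded that the transition state would be clearly asynchronous but not extremely so. The forecaster reasoned that the aryl group on C3 would add to the barrier of a simple enone. It thought that the aryl ring would lose conjugation with the alkene, and that the donor-rich ring would weaken the acceptor character. The forecaster also argued that contact between the two partners would be partly lost at the saddle point, and that this would raise the barrier.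

The origin of the coordinates and energies is a neural network potential, OrbMol v2. The potential approximates ωB97M-V/def2-TZVPD. Geometries and energies both include a correction from a small network trained on like steps at the potential's target DFT level. The zero is the two partners' complex, with gas-phase electronic energy. How high is the step? The calculation gives it a barrier that comes to 18.8 kcal/mol. The blind forecast of 21.0 kcal/mol for the barrier came out 2.2 kcal/mol too high. The reaction itself has an energy of reaction of -18.6 kcal/mol from start to end of the path. The product shows a C3-C6 separation of 1.57 Å at the product end of the path and C5-C4 at 1.57 Å at the path's product end. The start is one located arrangement of the partners, in one conformer, which need not be the lowest.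

The charges and the Wiberg bond orders are from GFN2-xTB. At the transition state the alkene of the substrate shows a C3-C5 bond order of 1.38 in the transition structure. The cyclopentadiene part shows a C6-C8 bond order of 1.40, a C8-C9 bond order of 1.41 and a C9-C4 bond order of 1.49. Between the partners, the substrate has taken up electron density at the saddle point, and the cyclopentadiene has given up electron density at the transition state.

Now the two new bonds. The optimised structure has a C3-C6 bond order of 0.41 at the saddle point and C3-C6 at 2.05 Å at the saddle. The forecast of 2.12 Å for C3-C6 came out 0.07 Å too long. The other new bond shows a C5-C4 bond order of 0.25 and C5-C4 at 2.36 Å at the saddle point. The forecast of 2.42 Å for C5-C4 came out 0.06 Å too long. The carbonyl group on the alkene lies under the diene (endo), and the other approach is not told here.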